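Let us start with what the drawing shows. The reactant `C[C:4]1=[CH:5]O[C@@H:6](O)[C:7]1=O` is a five-membered ring. C7 is the ketone carbon. On one side of it sits C6, which carries a hydroxyl group and is bonded to the ring oxygen. On the other side sits C4, which bears the methyl group and is doubly bonded to C5, and C5 in turn is bonded to the same ring oxygen. The product `C[C:4](=[C:7]=O)[C@H:5]1O[C@H:6]1O` keeps C5, C6 and that oxygen, now as a three-membered ring, and C4 carries a ketene built from C7 and its oxygen.

Now the bonds. C6-C7 breaks. C6-C5 forms. C7-C4 rises to a double bond, and C4-C5 drops to a single bond. The reacting atoms C4, C5, C6 and C7 make up a ring of four atoms at the transition state.

What would one say from the structures alone? The forecaster reasoned that a ketene and a three-membered ring should both sit above the cyclic enone in energy, so the transition state should be late. It thought the oxygen substituents on C6 and C5 could support the bridging arrangement, but it expected a costly step since a ring carbon-carbon bond would have to be cut on the way to a high-lying product. The forecaster argued that C6 could bond to C5 only once it had left C7, so C6-C7 should change before C6-C5. It pictured a single bridged saddle, and it expected one stage.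

Now we walk along the path, and we need our conventions on the board: the level is B3LYP-D3(BJ)/def2-SVP in the gas phase and the energies are given in electronic energy, unless something else is named; a barrier is counted from the minimum at the reactant end of the path. Also, bond orders are Wiberg bond orders in the IAO basis.

We keep our eyes on C6 and its two partners, C7 and C5. On the way up, 27% into the stretch of the path in which the bonds change, the electronic energy at B3LYP-D3(BJ)/def2-SVP in the gas phase stands at 56.7 kcal/mol above the minimum at the reactant end of the path; C6-C5 is 2.06 Å long (bond order 0.08), C6-C7 is 1.98 Å long (0.64).

How high is the top? The calculation gives a barrier of 81.3 kcal/mol in electronic energy above the minimum at the reactant end of the path at B3LYP-D3(BJ)/def2-SVP in the gas phase. Beside it we write the second level, which yields a barrier of 82.9 kcal/mol in electronic energy above the minimum at the reactant end of the path at ωB97M-V/def2-TZVP//B3LYP-D3(BJ)/def2-SVP in the gas phase. On the height, then: the blind forecast of 52.0 kcal/mol for the barrier in electronic energy above the minimum at the reactant end of the path at B3LYP-D3(BJ)/def2-SVP in the gas phase came out 29.3 kcal/mol too low.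

Where along the path does that top sit? The transition state lies at 55% of the stretch of the path in which the bonds change. The blind forecast that the transition state would be late holds: judged by how far the bond changes have come, the transition state is late.

Next we look at C6 on the product side, where the small ring is closing and the ketene is taking its place on C4. There, 96% into the stretch of the path in which the bonds change, the electronic energy at B3LYP-D3(BJ)/def2-SVP in the gas phase stands at 53.8 kcal/mol above the minimum at the reactant end of the path; C6-C5 is 1.60 Å long (bond order 0.86), C6-C7 is 2.56 Å long (0.03).

Which of the two bonds at C6 moves when? We note that C6-C7 is half changed at 40% of the stretch of the path in which the bonds change, and that C6-C5 is half changed at 56% of that stretch. As for the sequence, the blind forecast that C6-C7 would change before C6-C5 along the path has the numbers leaning for it: they put C6-C7 ahead, though not by enough on every measure for a firm call.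

That leaves the shape of the path as a whole, where the forecast that the path would run in one stage holds: along the path the bonds change in one stage.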